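Let us begin with what the two paths share. Both start from the same pair of molecules, the ketene `O=C=C(Cl)Cl` and the alkyne `C#CCC(=O)N(C)C`, and both end in a four-membered ring that holds a carbonyl group and a carbon-carbon double bond. Take a moment with one of them, drawn out with labels on the reacting atoms: `O=[C:8]=[C:3](Cl)Cl.CN(C)C(=O)C[C:5]#[CH:6]>>CN(C)C(=O)C[C:5]1=[CH:6][C:8](=O)[C:3]1(Cl)Cl`.

Read the labels off. In the ketene, C8 is the carbonyl carbon and C3 is the carbon that carries the two chlorines. In the alkyne, C6 is the terminal carbon with its hydrogen, and C5 is the substituted carbon, joined through a methylene group to the dimethylamide group. Whichever way the partners meet, two bonds form, C3-C8 drops to a single bond and C5-C6 drops to a double bond.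

So where is the fork? It lies in which alkyne carbon goes to the carbonyl carbon. On the unsubstituted carbon to carbonyl carbon path, C8-C6 forms and C3-C5 forms, and the product is `CN(C)C(=O)C[C:5]1=[CH:6][C:8](=O)[C:3]1(Cl)Cl`. There C8 sits between C6 and C3, so the two chlorines stand next to the substituted ring carbon. On the substituted carbon to carbonyl carbon path, C8-C5 forms and C3-C6 forms, and the product is `CN(C)C(=O)C[C:5]1=[CH:6][C:3](Cl)(Cl)[C:8]1=O`. There C3 sits between C6 and C8, so the ring carbonyl group stands next to the substituted ring carbon.

The drawing leaves several questions open for you. How high is the barrier on each path? How far have the new bonds come at each transition state? How does the charge lie on the four reacting carbons?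

Take the transition states in turn, and note that bond orders are Wiberg bond orders in the IAO basis and charges are IAO charges, at B3LYP-D3(BJ)/def2-SVP. Begin with the path that sends C6 to the carbonyl carbon: the two forming bonds have made 24% of their change in bond order on average at the transition state of the unsubstituted carbon to carbonyl carbon path. Now the path that sends C5 to the carbonyl carbon: the two forming bonds have made 34% of their change in bond order on average at the transition state of the substituted carbon to carbonyl carbon path.

What barrier goes with each of these saddle points? For the heights, energies are given in electronic energy at ωB97M-V/def2-TZVP//B3LYP-D3(BJ)/def2-SVP in the gas phase and a barrier is counted from the separated molecules, unless something else is named. Going from the unsubstituted carbon to carbonyl carbon path to the substituted carbon to carbonyl carbon path raises the barrier in electronic energy above the separated molecules at ωB97M-V/def2-TZVP//B3LYP-D3(BJ)/def2-SVP in the gas phase by 4.8 kcal/mol, from 13.0 kcal/mol to 17.8 kcal/mol. On these barriers, the unsubstituted carbon to carbonyl carbon path is favoured over the substituted carbon to carbonyl carbon path, of the paths computed. And the two products? The reaction energy in electronic energy between the separate, relaxed molecules of the two sides at ωB97M-V/def2-TZVP//B3LYP-D3(BJ)/def2-SVP in the gas phase on the unsubstituted carbon to carbonyl carbon path, -57.6 kcal/mol, is lower than that on the substituted carbon to carbonyl carbon path, -56.4 kcal/mol.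

What sets the two transition states apart? Start with where they stand on the way to the ring: the transition state is early in both paths. Within each one, which new bond has come further? At the transition state of the unsubstituted carbon to carbonyl carbon path, C3-C5 is less advanced than C8-C6, and at the transition state of the substituted carbon to carbonyl carbon path, C3-C6 is less advanced than C8-C5. How evenly do the two bonds share the change? The synchronicity at the transition state of the substituted carbon to carbonyl carbon path, 0.41, is larger than that at the transition state of the unsubstituted carbon to carbonyl carbon path, 0.27.

Now the charges, beginning on the ketene side. The charge on C3 at the transition state of the unsubstituted carbon to carbonyl carbon path, -0.21 e, is more negative than that at the transition state of the substituted carbon to carbonyl carbon path, -0.18 e. At the carbonyl carbon, the charge on C8 at the transition state of the unsubstituted carbon to carbonyl carbon path, 0.31 e, and that at the transition state of the substituted carbon to carbonyl carbon path, 0.31 e, are about the same. Cross over to the alkyne side. The saddle point that joins C6 to the carbonyl carbon has a charge of -0.18 e on C6 at the transition state of the unsubstituted carbon to carbonyl carbon path and a charge of 0.10 e on C5. The other saddle point has a charge of 0.03 e on C5 at the transition state of the substituted carbon to carbonyl carbon path and a charge of -0.09 e on C6.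

Last, look at the barriers once more: the barrier in electronic energy above the separated molecules at B3LYP-D3(BJ)/def2-SVP in the gas phase on the substituted carbon to carbonyl carbon path, 10.7 kcal/mol, is higher than that on the unsubstituted carbon to carbonyl carbon path, 5.5 kcal/mol.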